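Bonds to make and break in `C[C:6](C)([NH2:5])[C@@H:8](N)[C:1](=O)O>>C[C:6](C)=[CH:8]N.O=[C:1](O)[NH2:5]`: C1-N5 forms, C8-C1 breaks, C6-N5 breaks, and C6-C8 rises to a double bond.

Reading the atoms off carefully, for later: C6 carries two methyl groups and the amino group with N5. C8, its neighbour, carries the second amino group, one hydrogen and the carboxyl carbon C1. So N5 trades C6 for C1, and C1 trades C8 for N5. The two products are `C[C:6](C)=[CH:8]N`, with C6 and C8 as its alkene carbons, and `[NH2:5][C:1](=O)O`, which holds C1 and N5. In the drawing, N5 keeps both its hydrogens, C8 keeps its hydrogen and C1 keeps both its oxygens. At the saddle point the reacting atoms C1, N5, C6 and C8 form a ring of four atoms.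

The saddle point and the minima on both sides were optimised at B3LYP-D3(BJ)/def2-SVP. Every other level in these notes is a single point on those geometries. Open questions: how high is this saddle point at each level, what energy separates the two ends of the path, and how far does each single point sit from the level of the optimisation?

The level is B3LYP-D3(BJ)/def2-SVP in the gas phase and the energies are given in electronic energy, unless something else is named; a barrier is counted from the minimum at the reactant end of the path.

Height of the saddle point first. The optimisation level itself gives a barrier in electronic energy above the minimum at the reactant end of the path at B3LYP-D3(BJ)/def2-SVP in the gas phase that comes to 55.9 kcal/mol. The next single point brings a barrier in electronic energy above the minimum at the reactant end of the path at M06-2X/def2-TZVP//B3LYP-D3(BJ)/def2-SVP in the gas phase that comes to 60.9 kcal/mol. The remaining single point yields a barrier in electronic energy above the minimum at the reactant end of the path at ωB97M-V/def2-TZVP//B3LYP-D3(BJ)/def2-SVP in the gas phase that comes to 59.7 kcal/mol.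

Now the two ends of the path. Starting again from the optimisation level, the calculation has a reaction energy in electronic energy between the minima at the two ends of the path at B3LYP-D3(BJ)/def2-SVP in the gas phase that comes to -11.7 kcal/mol. The next single point brings a reaction energy in electronic energy between the minima at the two ends of the path at M06-2X/def2-TZVP//B3LYP-D3(BJ)/def2-SVP in the gas phase that comes to -6.4 kcal/mol. The remaining one yields a reaction energy in electronic energy between the minima at the two ends of the path at ωB97M-V/def2-TZVP//B3LYP-D3(BJ)/def2-SVP in the gas phase that comes to -5.3 kcal/mol.

Last, the differences for the barrier, taken in the same order of levels. Going from B3LYP-D3(BJ)/def2-SVP to M06-2X/def2-TZVP//B3LYP-D3(BJ)/def2-SVP, in electronic energy in the gas phase, raises the barrier, counted from the minimum at the reactant end of the path, by 5.0 kcal/mol. Likewise, going from B3LYP-D3(BJ)/def2-SVP to ωB97M-V/def2-TZVP//B3LYP-D3(BJ)/def2-SVP, in electronic energy in the gas phase, raises the barrier, counted from the minimum at the reactant end of the path, by 3.8 kcal/mol.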